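`C/[N+:7]([CH2-:3])=[CH:9]/C#N.CC(C)(C)[CH:5]=[CH2:1]`

A cyano group and a hydrogen sit on C9 of the azomethine ylide `C/[N+:7]([CH2-:3])=[CH:9]/C#N`, next to N7, which bears a methyl group; a tert-butyl group and a hydrogen sit on C5 of the alkene `CC(C)(C)[CH:5]=[CH2:1]`. The product of the two molecules is `CC(C)(C)[C@H:5]1[C@@H:9](C#N)[N:7](C)[CH2:3][CH2:1]1`. The step drawn here, read from left to right, is a 1,3-dipolar cycloaddition of an azomethine ylide to an alkene. In the ylide, N7 carries a formal positive charge and is doubly bonded to C9, while C3, a methylene carbon on the same nitrogen, carries a formal negative charge. In the alkene, C5 is doubly bonded to C1, a terminal methylene carbon. Two bonds form: C9-C5 joins the cyano-bearing carbon of the ylide to the tert-butyl-bearing carbon of the alkene, and C3-C1 joins the two methylene ends. C5-C1 drops to a single bond. The double bond between N7 and C9 is gone as well: in the product these atoms share a single bond, and the formal charges on N7 and C3 have disappeared. The product is a pyrrolidine, a saturated ring of five atoms, one of them nitrogen. C5 and C9 are neighbouring stereocentres in it, each drawn with a defined configuration. The comparison is of electronic energies in the gas phase; the geometries come from B3LYP-D3(BJ)/def2-SVP and stay the same at both levels; by reaction energy is meant the difference between the separate, relaxed molecules of the two sides. The reaction energy of this step is -56.4 kcal/mol at B3LYP-D3(BJ)/def2-SVP, -62.5 kcal/mol at ωB97M-V/def2-TZVP, a shift of -6.1 kcal/mol. For this class (449 counted steps), the same change of level shifts the reaction energy by -6.9 kcal/mol in the median, by -8.5 kcal/mol to -5.0 kcal/mol in eight of ten; this step, one of those counted, lies inside that span. As to a further step of the class, its reaction energy at B3LYP-D3(BJ)/def2-SVP less 6.9 kcal/mol stands for the one at ωB97M-V/def2-TZVP, with a margin of 1.9 kcal/mol (how far the span above reaches from its median); the margin is on the shift between the two levels alone, not on how accurate either level is. This step by the rule: -56.4 kcal/mol less 6.9 kcal/mol comes to -63.3 kcal/mol; the value computed at ωB97M-V/def2-TZVP is -62.5 kcal/mol, 0.8 kcal/mol away, inside the margin.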